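We begin with the ring of five atoms in which the bonds change, and we put the whole step on the board as drawn: `C[N-:2][N+:7]#[C:8]C(F)(F)F.Fc1cccc(C[C:1]#[CH:3])c1>>C[n:2]1[n:7][c:8](C(F)(F)F)[c:1](Cc2cccc(F)c2)[cH:3]1`. Let us walk around that ring. N2, N7 and C8 belong to the first partner, and C1 and C3 belong to the second. N2 carries the methyl group and a negative formal charge, N7 carries a positive formal charge, and C8 bears the trifluoromethyl group. C8-N7 is drawn as a triple bond. In the second partner, C1-C3 is also drawn as a triple bond. C1 holds the methylene group that leads to the fluorinated benzene ring, and C3 holds a hydrogen.

The step drawn here, read from left to right, is a 1,3-dipolar cycloaddition of a nitrile imine to an alkyne.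

Two bonds form, C8-C1 and N2-C3, and these close the ring. On the right, neither C8-N7 nor C1-C3 is drawn as a triple bond, and both remain as ring bonds.

Now the questions for the group. How high is the climb to the saddle point? What becomes of that figure when we keep the structures and change the method? And where does the step end?

We need to fix our terms before we quote any energy. The level here is ωB97M-V/def2-TZVP//B3LYP-D3(BJ)/def2-SVP in the gas phase and the kind of energy electronic energy, save where another is named; a barrier is measured from the complex of the two partners. The saddle point of this ring closure has a barrier of 13.2 kcal/mol at ωB97M-V/def2-TZVP//B3LYP-D3(BJ)/def2-SVP in the gas phase, in electronic energy, above the complex of the two partners.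

Let us hold the structures still and vary only the method that supplies the energy. With the saddle point and the minima on both sides kept as optimised at B3LYP-D3(BJ)/def2-SVP, the barrier in electronic energy above the complex of the two partners in the gas phase comes to 11.3 kcal/mol at B3LYP-D3(BJ)/def2-SVP, 10.3 kcal/mol at B3LYP-D3(BJ)/6-31G(d), 14.6 kcal/mol at M06-2X/def2-TZVP, 14.4 kcal/mol at ωB97X-D/6-311+G(d,p) and 13.2 kcal/mol at ωB97M-V/def2-TZVP.

Each of these can also be read against the method that produced the structures. Set against B3LYP-D3(BJ)/def2-SVP, B3LYP-D3(BJ)/6-31G(d)//B3LYP-D3(BJ)/def2-SVP moves the barrier, counted from the complex of the two partners, by 1.0 kcal/mol, which counts as about the same, both in electronic energy in the gas phase. Next on the board, set against B3LYP-D3(BJ)/def2-SVP, M06-2X/def2-TZVP//B3LYP-D3(BJ)/def2-SVP raises the barrier, counted from the complex of the two partners, by 3.3 kcal/mol, both in electronic energy in the gas phase. The last entry we write beneath it: set against B3LYP-D3(BJ)/def2-SVP, ωB97X-D/6-311+G(d,p)//B3LYP-D3(BJ)/def2-SVP raises the barrier, counted from the complex of the two partners, by 3.1 kcal/mol, both in electronic energy in the gas phase.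

That leaves the end of the path, where the ring is closed. The step has a -108.5 kcal/mol reaction energy at B3LYP-D3(BJ)/def2-SVP in the gas phase, in electronic energy, between the minima at the two ends of the path. The calculation also gives a -111.7 kcal/mol reaction energy at ωB97M-V/def2-TZVP//B3LYP-D3(BJ)/def2-SVP in the gas phase, in electronic energy, between the minima at the two ends of the path.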